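We write the step on the board: `C[C@@H:1]1[CH:3]=[CH:2][CH2:5][S@@:6](=O)[O:7]1>>C/[CH:1]=[CH:3]/[CH:2]=[CH2:5].O=[S:6]=[O:7]`. The forecaster reasoned that the two breaking bonds should stretch unequally. Before we follow that thought, let us read the drawing with care.

As drawn, from left to right, this step is a retro-hetero-Diels-Alder loss of sulfur dioxide from a sultine to a diene. The ring on the left has six atoms: C1 carries the methyl group and is bonded to O7, O7 to S6, S6 to C5, C5 to C2, C2 by a double bond to C3, and C3 back to C1. S6 also carries its other oxygen. Two bonds break, C5-S6 and C1-O7. On the right, C3-C1 and C5-C2 rise to double bonds, C2-C3 drops to a single bond, and O7-S6 rises to a double bond. What leaves is sulfur dioxide, and what stays is a diene with the methyl group at one end.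

Let us stay with the forecaster for a while, with only these structures in front of us. The forecaster pictured C1-O7 as a plain carbon-oxygen single bond. The forecaster argued that the methyl group on C1 should stabilise positive character as O7 departs, and it expected C1-O7 to stretch a long way on that account. The forecaster judged C5-S6 a longer and softer bond from the start. Sulfur should tolerate partial bonding over a long distance, and the forecaster expected C5-S6 to reach the greater distance at the saddle point. The forecaster concluded that the transition state should be central by the stretch of both bonds. For the height, the forecaster reasoned that the weak carbon-sulfur bond and the allylic stabilisation at C1 should keep the barrier down.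

Now we turn to the calculation, and we take the geometry of the breaking bonds to begin with. How far does the carbon-sulfur bond stretch? The calculation has C5-S6 measuring 1.85 Å at the reactant end of the path and C5-S6 measuring 2.30 Å at the transition state. The forecast of 2.45 Å for C5-S6 is 0.15 Å longer than the calculated value and counts as a hit.

And the carbon-oxygen bond? Here the optimised structures show C1-O7 measuring 1.44 Å at the reactant end of the path and C1-O7 measuring 1.98 Å at the transition state. The forecast of 2.05 Å for C1-O7 is 0.07 Å longer than the calculated value and counts as a hit.

Distances are one measure, and we want a second one on the board. Charges are IAO charges and bond orders are Wiberg bond orders in the IAO basis, at B3LYP-D3(BJ)/def2-SVP. In these terms the bond order of C5-S6 at the transition state, 0.42, and that of C1-O7, 0.38, are about the same. What about the bonds of the diene? We read a C5-C2 bond order of 1.39 at the transition state, a C3-C1 bond order of 1.36 and a C2-C3 bond order of 1.47. Toward sulfur dioxide we find an O7-S6 bond order of 1.11.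

How far have the breaking bonds come? C5-S6 stands at 54% of its change in bond order, and C1-O7 stands at 59% of its change in bond order. We write beside these a synchronicity of 0.95 at the transition state. The path has a single stage, and along the path C1-O7 and C5-S6 change together. On where the saddle point sits along the path, the blind forecast that the transition state would be central holds: the saddle point is central.

That leaves the height of the climb. The level is ωB97M-V/def2-TZVP//B3LYP-D3(BJ)/def2-SVP in the gas phase and the energies are given in free energy (harmonic, 1 M), unless something else is named; a barrier is counted from the minimum at the reactant end of the path. Across the whole step the calculation places a 2.5 kcal/mol reaction energy in free energy (harmonic, 1 M) between the minima at the two ends of the path at ωB97M-V/def2-TZVP//B3LYP-D3(BJ)/def2-SVP in the gas phase. We also put a continuum around the molecule: going from the gas phase to the SMD (solvation model based on density) continuum model of acetonitrile at B3LYP-D3(BJ)/def2-SVP, in electronic energy, moves the barrier, counted from the reactant at its lowest located minimum, by 0.1 kcal/mol, which counts as about the same. Back to the barrier itself, with the functionals side by side: the barrier in free energy (harmonic, 1 M) above the minimum at the reactant end of the path in the gas phase, always with the saddle point and the minima on both sides as optimised at B3LYP-D3(BJ)/def2-SVP, comes to 16.4 kcal/mol at B3LYP-D3(BJ)/def2-SVP, 15.8 kcal/mol at B3LYP-D3(BJ)/6-31G(d), 21.9 kcal/mol at PBE0-D3(BJ)/def2-SVP, 22.5 kcal/mol at ωB97X-D/6-311+G(d,p) and 22.3 kcal/mol at ωB97M-V/def2-TZVP. The blind forecast of 23.0 kcal/mol for the barrier in free energy (harmonic, 1 M) above the minimum at the reactant end of the path at ωB97M-V/def2-TZVP//B3LYP-D3(BJ)/def2-SVP in the gas phase lies 0.7 kcal/mol over the calculated value and counts as a hit.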